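Start with the groups on and next to the reacting atoms in `C1CC1[N+:5](=[CH2:7])[O-:8].CCC[C:3]#[N:9]>>CCC[C:3]1=[N:9][CH2:7][N:5](C2CC2)[O:8]1`. The step drawn here, read from left to right, is a 1,3-dipolar cycloaddition of a nitrone to a cyano group. What do you see in the molecule `[CH2:7]=[N+:5]([O-:8])C1CC1`? Its nitrogen N5 carries a cyclopropyl group and a formal plus charge; a double bond joins N5 to C7, a methylene end, and a single bond joins it to O8, which carries a formal minus charge. And the partner, `CCC[C:3]#[N:9]`? A propyl chain stands on C3, and a triple bond ties C3 to N9, a nitrogen with no other group on it. Which bonds must change? You draw two new ones: C7-N9 forms, and O8-C3 forms. C7-N5 drops to a single bond, and N9-C3 drops to a double bond. What is new in `CCCC1=NCN(C2CC2)O1`? It has a ring, closed by those two new bonds, and it carries no formal charge. Counted from the separated molecules: electronic energies, gas phase, geometries from B3LYP-D3(BJ)/def2-SVP throughout. From M06-2X/def2-TZVP to ωB97M-V/def2-TZVP this step's barrier goes from 17.9 kcal/mol to 16.3 kcal/mol: by -1.6 kcal/mol. For that change the class's median is -1.4 kcal/mol over 57 steps computed alike; eight of ten lie between -1.9 kcal/mol and -0.9 kcal/mol; this step lies inside that span. Take what M06-2X/def2-TZVP gives for the barrier of a next step computed alike, add the class's median, and the result estimates the ωB97M-V/def2-TZVP barrier within an allowance of 0.5 kcal/mol: for eight of ten or more of the counted steps the allowance was enough. Taken as it is, this step's barrier at M06-2X/def2-TZVP misses the one at ωB97M-V/def2-TZVP by 1.6 kcal/mol; adding the median gives 16.5 kcal/mol and leaves 0.2 kcal/mol: within the allowance. This step is one of the 57 steps counted.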